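As drawn, the step reads `C[N-:3][N+:2]#[C:8]c1cccc(C#N)c1.COC(=O)[C:5]#[N:4]>>COC(=O)[c:5]1[n:3](C)[n:2][c:8](-c2cccc(C#N)c2)[n:4]1`. Partner A is `C[N-:3][N+:2]#[C:8]c1cccc(C#N)c1`, which bears N2, N3 and C8, and partner B is `COC(=O)[C:5]#[N:4]`, which bears N4 and C5. On partner A, N3 carries a methyl group and the formal negative charge, N2 carries the formal positive charge, and C8 carries a benzene ring with a cyano group of its own. On partner B, C5 carries the ester group and N4 is the terminal atom of the cyano group.

The step drawn here, read from left to right, is a 1,3-dipolar cycloaddition of a nitrile imine to a cyano group.

Two new bonds are drawn: C8-N4 and N3-C5. The product holds a five-membered ring of three nitrogens and two carbons. C8-N2 and N4-C5 are drawn as triple bonds in the partners. How long are the two new bonds at the transition state?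

The optimised structure has 2.17 Å for C8-N4 and 2.25 Å for N3-C5 at the transition state. Set against that stand C8-N4 measuring 1.36 Å at the product end of the path and N3-C5 measuring 1.37 Å.

How far has each new bond come? By bond order is meant the Wiberg bond order in the IAO basis, by charge the IAO charge, at B3LYP-D3(BJ)/def2-SVP. The saddle point has C8-N4 with a bond order of 0.26 at the transition state and N3-C5 with a bond order of 0.22. C8-N4 has covered 19% of the way to its product bond order, and N3-C5 has covered 17% of the way to its product bond order. At the transition state, C8-N4 and N3-C5 are about equally far along. For the two drawn triple bonds, the computed structure has C8-N2 with a bond order of 2.06 at the transition state and N4-C5 with a bond order of 2.60. This is an early transition state, and the path runs in one stage.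

Which partner gives electrons on the way to this point? In the calculation, partner A has given up 0.14 e of charge at the transition state, and partner B has taken up 0.14 e of charge at the transition state. The carbon end of partner A carries -0.05 e on C8 at the reactant end of the path and then 0.11 e on C8 at the transition state.

What motion carries the structure across the saddle? The mode is a single imaginary frequency of 294i cm-1. Of the stretching of the two forming bonds in the imaginary mode, C8-N4 makes up 48%.

How high is the climb to this point? Unless something else is named, barriers are counted from the complex of the two partners and given in electronic energy, in the gas phase, at ωB97X-D/def2-SVP//B3LYP-D3(BJ)/def2-SVP. The calculation gives a barrier that comes to 10.9 kcal/mol above the complex of the two partners, in electronic energy at ωB97X-D/def2-SVP//B3LYP-D3(BJ)/def2-SVP in the gas phase.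

And where does the step end? The path closes on a reaction energy that comes to -95.0 kcal/mol between the minima at the two ends of the path, in electronic energy at ωB97X-D/def2-SVP//B3LYP-D3(BJ)/def2-SVP in the gas phase. ωB97X-D/def2-SVP puts this step's reaction energy too low: on the same geometries ωB97M-V/def2-TZVP gives -89.5 kcal/mol.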